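`c1ccc([C:6]#[N+:5][S-:9])cc1.COB(OC)[C:1]#[CH:3]`

Two bonds have to be made in this reaction, C6-C3 and S9-C1, and the drawing sets them out: `c1ccc([C:6]#[N+:5][S-:9])cc1.COB(OC)[C:1]#[CH:3]>>COB(OC)[c:1]1[s:9][n:5][c:6](-c2ccccc2)[cH:3]1`. C6-N5 and C3-C1 remain as connections between their atoms, yet each is drawn as a triple bond on the left and as a ring bond on the right. Every atom of the two reactants is found again in the product.

The step drawn here, read from left to right, is a 1,3-dipolar cycloaddition of a nitrile sulfide to an alkyne.

The nitrile sulfide is `c1ccc([C:6]#[N+:5][S-:9])cc1`: a chain of three atoms, C6, N5 and S9, with a phenyl group on C6, a formal positive charge on N5 and a formal negative charge on S9. The alkyne is `COB(OC)[C:1]#[CH:3]`, with a boron atom bearing two methoxy groups on C1 and a hydrogen on C3. The labels fix which ends meet: C6 goes to C3 and S9 goes to C1, so a ring closes. The product `COB(OC)[c:1]1[cH:3][c:6](-c2ccccc2)[n:5][s:9]1` contains a five-membered ring with sulfur and nitrogen as neighbours. In that ring the boron group stands on C1, next to S9, and the phenyl group stands on C6, next to N5, with C3 between C6 and C1.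

Two conventions need stating at this point. For this discussion, energies are given in electronic energy at B3LYP-D3(BJ)/def2-SVP in the gas phase and a barrier is counted from the complex of the two partners, unless something else is named. Likewise, bond orders are Wiberg bond orders in the IAO basis.

The account now follows the path from the reactant end toward the product end. Where on the path does the transition state lie? The transition state comes at 19% of the stretch of the path in which the bonds change. The atoms to look at there are C6 and C3, and with them S9 and C1. Once 19% of the stretch of the path in which the bonds change lies behind, the electronic energy at B3LYP-D3(BJ)/def2-SVP in the gas phase has come to 13.5 kcal/mol above the complex of the two partners; C6-C3 measures 2.20 Å (bond order 0.27), S9-C1 measures 2.92 Å (0.16).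

How high is the barrier? The calculation gives a 13.5 kcal/mol barrier in electronic energy above the complex of the two partners at B3LYP-D3(BJ)/def2-SVP in the gas phase. Beside it stands a 16.3 kcal/mol barrier in electronic energy above the complex of the two partners at ωB97M-V/def2-TZVP//B3LYP-D3(BJ)/def2-SVP in the gas phase.

What do the bond orders say about the position of the transition state on the way from reactants to product? Early or late is judged here by the bond orders: on average the two forming bonds have come 18% of their way at the transition state (early under 40%, late over 60%), which makes it early; the place on the way, in per cent of the stretch, is a second measure. The path has a single stage.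

The remaining point to inspect concerns C6, C3, S9 and C1, the four atoms of the two new bonds. Once 99% of the stretch of the path in which the bonds change lies behind, the electronic energy at B3LYP-D3(BJ)/def2-SVP in the gas phase has come to 54.3 kcal/mol below the complex of the two partners; C6-C3 measures 1.46 Å (bond order 1.19), S9-C1 measures 1.84 Å (1.09). At 99% of that stretch the path is not yet at its end: the energy there lies 12.3 kcal/mol above the minimum at the product end of the path. The step as drawn carries a -66.6 kcal/mol reaction energy in electronic energy between the minima at the two ends of the path at B3LYP-D3(BJ)/def2-SVP in the gas phase.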